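`COC(=O)C[C:5](=[CH2:3])[CH2:1][O:7][C:2](C(F)(F)F)=[NH:9]`

The ring in which the bonds change has six atoms at the saddle point: C1, O7, C2, N9, C3 and C5, in the step `COC(=O)C[C:5](=[CH2:3])[CH2:1][O:7][C:2](C(F)(F)F)=[NH:9]>>COC(=O)C[C:5]([CH2:3][NH:9][C:2](C(F)(F)F)=[O:7])=[CH2:1]`. The step drawn here, read from left to right, is a [3,3]-sigmatropic rearrangement of an allylic imidate to an amide (the Overman type).

Which bonds must change? On the left O7 sits on C1, and N9 is doubly bonded to C2. On the right N9 sits on C3, and O7 is doubly bonded to C2. So N9-C3 forms and O7-C1 breaks. As drawn, C2-O7 rises to a double bond and N9-C2 drops to a single bond, while C1-C5 rises to a double bond and C5-C3 drops to a single bond. The trifluoromethyl group stays on C2, and the arm with the ester group stays on C5.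

At which level were the structures found? The saddle point and the minima on both sides were optimised at B3LYP-D3(BJ)/def2-SVP in the gas phase. Every other level here is a single point on those structures.

How high is the barrier, and how much energy does the step release? Unless something else is named, an energy here is an electronic energy at B3LYP-D3(BJ)/def2-SVP in the gas phase and a barrier is counted from the reactant at its lowest located minimum. This step's numbers are for its chair transition state. The calculation finds a barrier of 33.6 kcal/mol above the reactant at its lowest located minimum, in electronic energy at B3LYP-D3(BJ)/def2-SVP in the gas phase. For the whole step it arrives at a reaction energy of -20.7 kcal/mol between the reactant and the product, each at its lowest located minimum, in electronic energy at B3LYP-D3(BJ)/def2-SVP in the gas phase.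

What does B3LYP/def2-SVP give? On those geometries it yields a barrier of 33.9 kcal/mol above the reactant at its lowest located minimum, in electronic energy at B3LYP/def2-SVP//B3LYP-D3(BJ)/def2-SVP in the gas phase. Beside it stands a reaction energy of -20.9 kcal/mol between the reactant and the product, each at its lowest located minimum, in electronic energy at B3LYP/def2-SVP//B3LYP-D3(BJ)/def2-SVP in the gas phase. Set against B3LYP-D3(BJ)/def2-SVP, B3LYP/def2-SVP//B3LYP-D3(BJ)/def2-SVP moves the barrier, counted from the reactant at its lowest located minimum, by 0.3 kcal/mol: the two values count as about the same; both barriers are in electronic energy in the gas phase.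

What comes from B3LYP-D3(BJ)/6-31G(d), where the basis set is the one thing changed? Here the calculation yields a barrier of 31.9 kcal/mol above the reactant at its lowest located minimum, in electronic energy at B3LYP-D3(BJ)/6-31G(d)//B3LYP-D3(BJ)/def2-SVP in the gas phase. The step as a whole has a reaction energy of -19.9 kcal/mol between the reactant and the product, each at its lowest located minimum, in electronic energy at B3LYP-D3(BJ)/6-31G(d)//B3LYP-D3(BJ)/def2-SVP in the gas phase. Set against B3LYP-D3(BJ)/def2-SVP, B3LYP-D3(BJ)/6-31G(d)//B3LYP-D3(BJ)/def2-SVP lowers the barrier, counted from the reactant at its lowest located minimum, by 1.7 kcal/mol; both barriers are in electronic energy in the gas phase.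

Which values belong to ωB97X-D/def2-SVP, a different functional on the basis set of the optimisation? The computed step has a barrier of 39.5 kcal/mol above the reactant at its lowest located minimum, in electronic energy at ωB97X-D/def2-SVP//B3LYP-D3(BJ)/def2-SVP in the gas phase. With it goes a reaction energy of -21.9 kcal/mol between the reactant and the product, each at its lowest located minimum, in electronic energy at ωB97X-D/def2-SVP//B3LYP-D3(BJ)/def2-SVP in the gas phase. Set against B3LYP-D3(BJ)/def2-SVP, ωB97X-D/def2-SVP//B3LYP-D3(BJ)/def2-SVP raises the barrier, counted from the reactant at its lowest located minimum, by 5.9 kcal/mol; both barriers are in electronic energy in the gas phase.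

What does ωB97X-D/6-311+G(d,p) give? On the same geometries there is a barrier of 35.9 kcal/mol above the reactant at its lowest located minimum, in electronic energy at ωB97X-D/6-311+G(d,p)//B3LYP-D3(BJ)/def2-SVP in the gas phase. Beside it stands a reaction energy of -22.0 kcal/mol between the reactant and the product, each at its lowest located minimum, in electronic energy at ωB97X-D/6-311+G(d,p)//B3LYP-D3(BJ)/def2-SVP in the gas phase. Set against B3LYP-D3(BJ)/def2-SVP, ωB97X-D/6-311+G(d,p)//B3LYP-D3(BJ)/def2-SVP raises the barrier, counted from the reactant at its lowest located minimum, by 2.3 kcal/mol; both barriers are in electronic energy in the gas phase.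

And ωB97X-D/def2-TZVP, the last basis set with this functional? There the calculation has a barrier of 36.7 kcal/mol above the reactant at its lowest located minimum, in electronic energy at ωB97X-D/def2-TZVP//B3LYP-D3(BJ)/def2-SVP in the gas phase. With it goes a reaction energy of -21.1 kcal/mol between the reactant and the product, each at its lowest located minimum, in electronic energy at ωB97X-D/def2-TZVP//B3LYP-D3(BJ)/def2-SVP in the gas phase. Set against B3LYP-D3(BJ)/def2-SVP, ωB97X-D/def2-TZVP//B3LYP-D3(BJ)/def2-SVP raises the barrier, counted from the reactant at its lowest located minimum, by 3.1 kcal/mol; both barriers are in electronic energy in the gas phase.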